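Start with the groups on the reacting atoms, and read them off this drawing: `C[C@@H:8]1[CH:4]=[C:7](c2cccc(F)c2)[CH2:6][C:1](=O)[O:5]1>>C/[CH:8]=[CH:4]\[C:7](c1cccc(F)c1)=[CH2:6].O=[C:1]=[O:5]`. The step drawn here, read from left to right, is a retro-hetero-Diels-Alder loss of carbon dioxide from a 3,6-dihydro-2-pyranone to a diene. What is the molecule on the left? It is a six-membered ring of five carbons and one oxygen, with a carbonyl group and a carbon-carbon double bond in the ring. Now take it atom by atom. C1 is the carbonyl carbon, and it is bonded to the ring oxygen O5 and to C6. O5 is bonded on its other side to C8, a stereocentre as drawn, which bears a methyl group and one hydrogen. C8 is joined to C4, which carries one hydrogen and is double-bonded to C7. C7 bears the meta-fluorophenyl group. C6 is a methylene carbon, and it links C7 to C1.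

And what stands on the right? You see two molecules: an open-chain diene and carbon dioxide, which is built from C1, O5 and the carbonyl oxygen. Which bonds are gone? Two bonds break, C6-C1 and C8-O5, and the ring opens. Which bonds are new? No two atoms are joined on the right that were apart on the left, and what is new is double bonds. C6-C7 rises to a double bond, which makes C6 a methylene end of the diene. C4-C8 rises to a double bond as well, and O5-C1 rises to a double bond in carbon dioxide. C7-C4 drops to a single bond, and it now links the diene's two double bonds.

The energies are electronic, in the gas phase; a reaction energy is the difference between the separate, relaxed molecules of the two sides; the geometries come from B3LYP-D3(BJ)/def2-SVP and stay the same at both levels. This step's reaction energy reads 6.6 kcal/mol at B3LYP-D3(BJ)/def2-SVP and 0.3 kcal/mol at B3LYP-D3(BJ)/def2-TZVP, a shift of -6.3 kcal/mol. Over 492 counted steps of this class, the same change of level shifts the reaction energy by -6.4 kcal/mol in the median, by -7.1 kcal/mol to -5.9 kcal/mol in eight of ten; among those counted, this step lies inside that span. Given a further step of the class, take 6.4 kcal/mol off the value at B3LYP-D3(BJ)/def2-SVP, and the result estimates its reaction energy at B3LYP-D3(BJ)/def2-TZVP; the margin is 0.7 kcal/mol, as far as that span reaches from the median; it is the shift's spread that the margin measures: how near either level comes to the true value is another matter. This step by the rule: 6.6 kcal/mol less 6.4 kcal/mol comes to 0.2 kcal/mol; at B3LYP-D3(BJ)/def2-TZVP the calculation gives 0.3 kcal/mol; the difference, 0.1 kcal/mol, is inside the margin.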